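What changes from one side of this step to the other, and what margin should I keep on a further step of the same class?

Start with the groups around the reacting atoms in the drawing, `O=[C:7]1[C@H:10]2[CH:6]=[CH:1][C@@:4](C(F)(F)F)([O:11]1)[C:9](CO)=[CH:2]2>>O=[C:7]=[O:11].OC[c:9]1[c:4](C(F)(F)F)[cH:1][cH:6][cH:10][cH:2]1`: C4 carries a trifluoromethyl group and O11, its neighbour C9 carries a hydroxymethyl group, C10 carries one hydrogen, and C7 is a carbonyl carbon.

The step drawn here, read from left to right, is a retro-Diels-Alder loss of carbon dioxide from the bicyclic adduct of a 2-pyrone and an alkyne.

The reactant, `O=[C:7]1[O:11][C@:4]2(C(F)(F)F)[CH:1]=[CH:6][C@H:10]1[CH:2]=[C:9]2CO`, is a bridged bicyclic lactone. Its bridgehead carbons are C4 and C10, and three bridges of two atoms each link them: C1 and C6, C9 and C2, O11 and C7.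

Two molecules stand on the product side. One is carbon dioxide, `O=[C:7]=[O:11]`, made up of C7, O11 and the carbonyl oxygen. The other is `OC[c:9]1[cH:2][cH:10][cH:6][cH:1][c:4]1C(F)(F)F`, a benzyl alcohol whose ring consists of C9, C4, C1, C6, C10 and C2, in that order.

Two bonds break: C10-C7 and C4-O11. No pair of atoms is newly joined on the product side. O11-C7 rises to a double bond. C10-C6, C10-C2, C1-C4 and C4-C9 gain double-bond character: each is drawn single in the reactant and is a bond of the benzene ring in the product. C6-C1 and C2-C9 are drawn double in the reactant, and in the product they are bonds of that benzene ring too.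

All energies are electronic energies in the gas phase; only the level of the energy changes: the geometries are those of B3LYP-D3(BJ)/def2-SVP; by reaction energy is meant the difference between the separate, relaxed molecules of the two sides. At B3LYP/def2-SVP this step's reaction energy is -55.5 kcal/mol; at B3LYP-D3(BJ)/def2-SVP it is -49.6 kcal/mol: a shift of +5.9 kcal/mol. In this class, with 367 steps counted, shifts run from +5.4 kcal/mol to +6.4 kcal/mol in eight cases of ten, with a median of +5.7 kcal/mol; this step is among those counted and lies inside that span. Given a further step of the class, the class's rule gives its reaction energy at B3LYP-D3(BJ)/def2-SVP as the one at B3LYP/def2-SVP plus 5.7 kcal/mol, allowing 0.7 kcal/mol, that span's farthest reach from its median; such a margin covers the move from one level to the other and says nothing of the error left at the second. On this step: -55.5 kcal/mol plus 5.7 kcal/mol gives -49.8 kcal/mol, against -49.6 kcal/mol at B3LYP-D3(BJ)/def2-SVP, 0.2 kcal/mol away, inside the margin.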